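`Brc1ccc[n:3]c1.C[C:8]1(C(F)(F)F)[O:1][O:9]1`

Notes on this step, for later. Start with the drawing. N3 is the ring nitrogen of a six-membered pyridine ring, and one ring carbon separates it from the carbon that bears the bromine. The other partner is a three-membered ring of C8, O1 and O9, and C8 carries a methyl group and a trifluoromethyl group. The reaction as drawn: `Brc1ccc[n:3]c1.C[C:8]1(C(F)(F)F)[O:1][O:9]1>>Brc1ccc[n+:3]([O-:1])c1.C[C:8](C(F)(F)F)=[O:9]`. As drawn, from left to right, this step is an oxidation of a pyridine at nitrogen to its N-oxide by a dioxirane. Comparing the two sides, N3-O1 forms, O1-O9 breaks, O1-C8 breaks, and O9-C8 rises to a double bond.

What should the structures alone suggest? The forecaster reasoned that the trifluoromethyl group would pull electron density off the peroxide oxygens. That should make O1 more electrophilic and bring the barrier down. The forecaster thought the weak oxygen-oxygen bond would make the reagent eager to release one oxygen. It reasoned that the bromine would dull the nucleophilicity of N3 somewhat. For the energy of the whole step, the forecaster expected a large gain from trading the ring and its oxygen-oxygen bond for the carbonyl. It thought the polarized nitrogen-oxygen bond in the product would be relatively weak. The forecaster concluded that the step should be strongly downhill.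

Now the climb itself. The level is ωB97M-V/def2-TZVP//B3LYP-D3(BJ)/def2-SVP in the gas phase, the energies are given in electronic energy and a barrier is counted from the separated molecules, unless something else is named. The calculation finds a 14.8 kcal/mol barrier at ωB97M-V/def2-TZVP//B3LYP-D3(BJ)/def2-SVP in the gas phase, in electronic energy, above the separated molecules. The blind forecast of 11.0 kcal/mol for the barrier in electronic energy above the separated molecules at ωB97M-V/def2-TZVP//B3LYP-D3(BJ)/def2-SVP in the gas phase lies 3.8 kcal/mol under the calculated value.

Next question: what happens to that number when the geometries stay put and the method changes? With the saddle point and the minima on both sides kept as optimised at B3LYP-D3(BJ)/def2-SVP, the barrier in electronic energy above the separated molecules in the gas phase comes to 3.4 kcal/mol at B3LYP-D3(BJ)/def2-SVP, 9.5 kcal/mol at B3LYP/6-31G(d), 17.4 kcal/mol at M06-2X/6-31G(d) and 14.8 kcal/mol at ωB97M-V/def2-TZVP. Two shifts to note against the method that made the geometries. First, set against B3LYP-D3(BJ)/def2-SVP, B3LYP/6-31G(d)//B3LYP-D3(BJ)/def2-SVP raises the barrier, counted from the separated molecules, by 6.1 kcal/mol; both barriers are in electronic energy in the gas phase. Second, set against B3LYP-D3(BJ)/def2-SVP, M06-2X/6-31G(d)//B3LYP-D3(BJ)/def2-SVP raises the barrier, counted from the separated molecules, by 14.0 kcal/mol; both barriers are in electronic energy in the gas phase.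

Last for the barrier, four more shifts. Starting with the polar solvent, at B3LYP-D3(BJ)/def2-SVP, in electronic energy, a conductor-like polarizable continuum model of acetonitrile in place of the gas phase lowers the barrier, counted from the separated molecules, by 8.0 kcal/mol. Under its second model, at B3LYP-D3(BJ)/def2-SVP, in electronic energy, the SMD (solvation model based on density) continuum model of acetonitrile in place of the gas phase lowers the barrier, counted from the separated molecules, by 6.3 kcal/mol. Then the other solvent: at B3LYP-D3(BJ)/def2-SVP, in electronic energy, a conductor-like polarizable continuum model of toluene in place of the gas phase lowers the barrier, counted from the separated molecules, by 4.1 kcal/mol. And under the second model, at B3LYP-D3(BJ)/def2-SVP, in electronic energy, the SMD (solvation model based on density) continuum model of toluene in place of the gas phase lowers the barrier, counted from the separated molecules, by 3.0 kcal/mol.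

Where does the step lead? The path ends with a -32.3 kcal/mol reaction energy at ωB97M-V/def2-TZVP//B3LYP-D3(BJ)/def2-SVP in the gas phase, in electronic energy, between the minima at the two ends of the path. It also carries a -38.2 kcal/mol reaction energy at B3LYP-D3(BJ)/def2-SVP in the gas phase, in electronic energy, between the minima at the two ends of the path. The step comes with a -26.6 kcal/mol reaction energy at ωB97M-V/def2-TZVP//B3LYP-D3(BJ)/def2-SVP in the gas phase, in electronic energy, between the separate, relaxed molecules of the two sides. As for the reaction energy, the blind forecast of -48.0 kcal/mol for the reaction energy in electronic energy between the separate, relaxed molecules of the two sides at ωB97M-V/def2-TZVP//B3LYP-D3(BJ)/def2-SVP in the gas phase lies 21.4 kcal/mol under the calculated value.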